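`F[C:6]([CH+]/[CH:1]=[CH:2]/F)=[CH2:4]`

Which bonds have to be made and broken among C4, C2, C6 and C1 in `F[C:6]([CH+]/[CH:1]=[CH:2]/F)=[CH2:4]>>F[C+:6]1C=[CH:1][C@H:2](F)[CH2:4]1`? As drawn, from left to right, this step is a 4 pi electrocyclic ring closure of a pentadienyl cation.

What is the reactant? It is a cation built on an open chain of five carbon atoms, which runs C4, C6, an unlabelled carbon, C1, C2. The positive charge is drawn on the unlabelled carbon, which bears one hydrogen and stands between C6 and C1. Each side of that carbon carries a double bond: C6 is double-bonded to C4, and C1 is double-bonded to C2.

What sits at the reacting atoms? C4 is a methylene end with two hydrogens. C2, the other end of the chain, bears one hydrogen and one fluorine, and that fluorine is drawn trans to the rest of the chain across C1-C2. C6 bears the second fluorine of the molecule, and C1 bears one hydrogen.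

Which bond is new? C4-C2 forms, and it joins the two ends of the chain. No bond breaks in this step. What changes besides is bond order: C4-C6 drops to a single bond, and C1-C2 drops to a single bond.

What does the product `F[C+:6]1C=[CH:1][C@H:2](F)[CH2:4]1` hold that the reactant lacks? A five-membered ring of carbon atoms, closed by C4-C2. The positive charge is now drawn on C6, beside its fluorine, and a double bond is drawn from C1 to the unlabelled carbon. C2 is now a drawn stereocentre, bearing fluorine, hydrogen, and ring bonds to C1 and C4.

On geometries from B3LYP-D3(BJ)/def2-SVP throughout: electronic energies in the gas phase, with barriers from the reactant at its lowest located minimum.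

This step's barrier reads 13.5 kcal/mol at M06-2X/def2-TZVP and 12.1 kcal/mol at ωB97M-V/def2-TZVP, a move by -1.4 kcal/mol. The 188 steps of its class computed alike show -1.2 kcal/mol in the median for that change, eight of ten between -1.7 kcal/mol and -0.8 kcal/mol: this step lies inside that span. For a next step of this class computed alike: add the class's median to the barrier at M06-2X/def2-TZVP and allow for 0.5 kcal/mol: in eight of ten or more of these steps the sum lay that near the barrier at ωB97M-V/def2-TZVP. On this step itself 13.5 kcal/mol with the median added gives 12.3 kcal/mol, 0.2 kcal/mol from the 12.1 kcal/mol at ωB97M-V/def2-TZVP: within that allowance; with nothing added the two barriers lie 1.4 kcal/mol apart; this step is one of the 188 steps counted.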